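`C[N@+:3](c1ccc(Cl)cc1)([CH2:9][C:1]#[CH:7])[O-:2]`

The bonds to be made and broken are C7-O2 and C9-N3, in the reaction as drawn: `C[N@+:3](c1ccc(Cl)cc1)([CH2:9][C:1]#[CH:7])[O-:2]>>C[N:3](c1ccc(Cl)cc1)[O:2][CH:7]=[C:1]=[CH2:9]`. The step drawn here, read from left to right, is a [2,3] shift of propargylamine N-oxides to O-allenyl hydroxylamines. The reactant is an amine oxide: N3 bears four groups, namely a methyl group, a para-chlorophenyl group, the oxygen O2 and a propargyl chain attached through its methylene carbon C9, and it is drawn with a defined configuration. N3 carries a formal positive charge and O2 a formal negative charge. Along the chain, C9 is joined by a single bond to C1, and C1 by a triple bond to the terminal carbon C7, which bears one hydrogen. The product is a neutral hydroxylamine in which N3 has three neighbours and O2 is bonded to N3 and to C7. On the product side C7-O2 is a new bond and C9-N3 is gone. C9 now ends the chain as a methylene terminus with C1-C9 a double bond, and C7-C1 is a double bond as well, with C1 at the centre of an allene unit. Each reaction energy is taken between the reactant and the product, each at its lowest located minimum; the two levels differ in how the energy is computed, not in the structures: the geometries are those of B3LYP-D3(BJ)/def2-SVP; the comparison is of electronic energies in the gas phase. From B3LYP-D3(BJ)/def2-SVP to B3LYP-D3(BJ)/def2-TZVP this step's reaction energy goes from -25.7 kcal/mol to -20.9 kcal/mol; the shift is +4.8 kcal/mol. In this class, with 36 steps counted, the median shift is +4.8 kcal/mol, with eight of ten between +4.1 kcal/mol and +6.2 kcal/mol; among those counted, this step lies inside that span. As to a further step of the class, add 4.8 kcal/mol to the value at B3LYP-D3(BJ)/def2-SVP, and the result estimates that step's reaction energy at B3LYP-D3(BJ)/def2-TZVP, allowing 1.4 kcal/mol (how far that span reaches from its median); such a margin covers the move from one level to the other and says nothing of the error left at the second. On this step -25.7 kcal/mol plus 4.8 kcal/mol gives -20.9 kcal/mol, which is the value computed at B3LYP-D3(BJ)/def2-TZVP to the tenth; without the median shift the two values lie 4.8 kcal/mol apart.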